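`[CH:2]#[N+:7][NH-:9].CC/[CH:1]=[CH:3]/C`

Hydrogen is all that sits on C2 and on N9 of `[CH:2]#[N+:7][NH-:9]`, where N7 between them carries a formal plus charge and N9 a formal minus charge. The alkene `CC/[CH:1]=[CH:3]/C` has an ethyl group on C1 and a methyl group on C3, with its double bond drawn trans. The right side of the step is `CC[C@H:1]1[CH:2]=[N:7][NH:9][C@@H:3]1C`. As drawn, from left to right, this step is a 1,3-dipolar cycloaddition of a nitrile imine to an alkene. The product is a neutral five-membered ring, running C1, C2, N7, N9, C3 and back to C1. Two new bonds close it: C2-C1 and N9-C3. No bond is lost outright: C1-C3 drops to a single bond, and C2-N7, drawn triple in the reactant, is drawn double in the ring. C1 and C3, each with one hydrogen and its alkyl group, are drawn as stereocentres. Each reaction energy is taken between the separate, relaxed molecules of the two sides; the comparison is of electronic energies in the gas phase; the geometries come from B3LYP-D3(BJ)/def2-SVP and stay the same at both levels. From M06-2X/def2-TZVP to ωB97M-V/def2-TZVP this step's reaction energy goes from -64.8 kcal/mol to -67.9 kcal/mol; that is a shift of -3.1 kcal/mol. Among the 323 steps counted for this class, the same change of level shifts the reaction energy by -3.4 kcal/mol in the median, by -4.1 kcal/mol to -2.9 kcal/mol in eight of ten; among those counted, this step lies inside that span. As to a further step of the class, the reaction energy at ωB97M-V/def2-TZVP is estimated as the one at M06-2X/def2-TZVP less 3.4 kcal/mol, usually to within 0.7 kcal/mol, that span's farthest reach from its median; the margin is on the shift between the two levels alone, not on how accurate either level is. Applied to this step, the rule turns -64.8 kcal/mol into -68.2 kcal/mol (less 3.4 kcal/mol); the calculation at ωB97M-V/def2-TZVP has -67.9 kcal/mol; 0.3 kcal/mol apart, inside the margin.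

How often such an estimate holds was counted on some computed cases of the class; for further cases it may hold less often.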